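`C[C:1](=O)[O:2]/[C:3](C)=[N:9]/C1CCC1`

What sits on the reacting atoms? C1 bears a methyl group and a carbonyl oxygen and is joined to O2. C3 bears a methyl group, is joined to O2 and is double-bonded to N9. N9 bears the cyclobutyl ring. The reaction as drawn is `C[C:1](=O)[O:2]/[C:3](C)=[N:9]/C1CCC1>>C[C:1](=O)[N:9](C1CCC1)[C:3](C)=[O:2]`. As drawn, from left to right, this step is a Mumm rearrangement. The drawing demands that N9-C1 forms and O2-C1 breaks, while C3-O2 rises to a double bond and C3-N9 drops to a single bond.

What can be said before any energy is known? The forecaster reasoned that N9 would reach C1 with its lone pair in poor geometry while O2-C1 would still be partly intact. It thought that this would set most of the barrier. The forecaster assumed that the gas phase would offer no stabilisation for charge separation at the transition state. The step should run downhill. The forecaster judged amide conjugation to be worth more than imidate or ester conjugation. A true carbonyl on C3 should be a further gain over the weaker carbon-nitrogen double bond. Two acyl groups competing for one nitrogen lone pair should temper that gain.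

What has to be fixed before a barrier means anything? Unless something else is named, an energy here is an electronic energy at ωB97M-V/def2-TZVP on geometries from B3LYP-D3(BJ)/def2-SVP in the gas phase, and a barrier is counted from the reactant at its lowest located minimum. For the saddle point of this step, the calculation finds a barrier in electronic energy above the reactant at its lowest located minimum at ωB97M-V/def2-TZVP//B3LYP-D3(BJ)/def2-SVP in the gas phase that comes to 19.4 kcal/mol. The blind forecast of 28.0 kcal/mol for the barrier in electronic energy above the reactant at its lowest located minimum at ωB97M-V/def2-TZVP//B3LYP-D3(BJ)/def2-SVP in the gas phase was 8.6 kcal/mol too high.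

What does that bare figure leave out? Zero-point energy comes next, and with it the step has a barrier in electronic energy with zero-point energy above the reactant at its lowest located minimum at ωB97M-V/def2-TZVP//B3LYP-D3(BJ)/def2-SVP in the gas phase that comes to 18.5 kcal/mol. Thermal terms then bring a barrier in enthalpy above the reactant at its lowest located minimum at ωB97M-V/def2-TZVP//B3LYP-D3(BJ)/def2-SVP in the gas phase that comes to 18.2 kcal/mol. The free energy of activation is the free energy of the saddle point minus the free energy of the starting minimum. The harmonic treatment yields a barrier in free energy (harmonic, 1 atm) above the reactant at its lowest located minimum at ωB97M-V/def2-TZVP//B3LYP-D3(BJ)/def2-SVP in the gas phase that comes to 19.8 kcal/mol. Does the handling of the low modes matter? Their treatment gives a barrier in free energy (low modes after Grimme, 1 atm) above the reactant at its lowest located minimum at ωB97M-V/def2-TZVP//B3LYP-D3(BJ)/def2-SVP in the gas phase that comes to 19.2 kcal/mol. And the standard state? Changing it gives a barrier in free energy (harmonic, 1 M) above the reactant at its lowest located minimum at ωB97M-V/def2-TZVP//B3LYP-D3(BJ)/def2-SVP in the gas phase that comes to 19.8 kcal/mol. The low-mode treatment then has a barrier in free energy (low modes after Grimme, 1 M) above the reactant at its lowest located minimum at ωB97M-V/def2-TZVP//B3LYP-D3(BJ)/def2-SVP in the gas phase that comes to 19.2 kcal/mol.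

From where should the count start? Everything so far starts at the reactant's lowest minimum. The reactant end of the path is a starting point of its own, and from it the step shows a barrier in electronic energy above the minimum at the reactant end of the path at ωB97M-V/def2-TZVP//B3LYP-D3(BJ)/def2-SVP in the gas phase that comes to 17.2 kcal/mol.

Where does the step lead? The path yields a reaction energy in electronic energy between the minima at the two ends of the path at ωB97M-V/def2-TZVP//B3LYP-D3(BJ)/def2-SVP in the gas phase that comes to -15.1 kcal/mol. A second level brings a reaction energy in electronic energy between the minima at the two ends of the path at B3LYP-D3(BJ)/def2-SVP in the gas phase that comes to -17.3 kcal/mol. The count closes on a reaction energy in electronic energy between the separate, relaxed molecules of the two sides at ωB97M-V/def2-TZVP//B3LYP-D3(BJ)/def2-SVP in the gas phase that comes to -12.9 kcal/mol. The blind forecast of -17.0 kcal/mol for the reaction energy in electronic energy between the separate, relaxed molecules of the two sides at ωB97M-V/def2-TZVP//B3LYP-D3(BJ)/def2-SVP in the gas phase was 4.1 kcal/mol too low.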